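What happens to this ring closure when the methyl group on the triple bond is swapped for a methoxy group?

Start with what stays the same. Both reactions use the partner `CN(C)C(=O)C=[N+]=[N-]`, both add it across a terminal triple bond, and both make the same two new bonds. The methyl case is drawn like this: `CN(C)C(=O)[CH:4]=[N+:2]=[N-:7].C[C:8]#[CH:5]>>CN(C)C(=O)[C@H:4]1[N:2]=[N:7][C:8](C)=[CH:5]1`. C4, the carbon that bears the dimethylamide group, joins C5, the end of the triple bond that carries hydrogen, and N7, the outer nitrogen, joins C8. In both cases the product holds a ring of five atoms.

The methoxy case differs in one place: `[CH:5]#[C:8]OC` stands in for `[CH:5]#[C:8]C`. The group that varies sits on C8, an atom that gains a bond in this step, and C5 is its neighbour.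

Two questions are open. How high is the barrier in each member? And what do the two new bonds look like at each transition state?

Energies here follow one convention: unless something else is named, barriers are counted from the separated molecules and given in electronic energy, in the gas phase, at ωB97M-V/def2-TZVP//B3LYP-D3(BJ)/def2-SVP. From the methyl member to the methoxy member the barrier in electronic energy above the separated molecules at ωB97M-V/def2-TZVP//B3LYP-D3(BJ)/def2-SVP in the gas phase goes down by 1.3 kcal/mol, from 21.8 kcal/mol to 20.5 kcal/mol.

Now look at each transition state, where the reacting atoms form a ring of five atoms. For what comes next, bond orders are Wiberg bond orders in the IAO basis, at B3LYP-D3(BJ)/def2-SVP.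

N7-C8 ends on the atom that carries the varied group. How long is that bond in each member? N7-C8 at the transition state of the methyl member, 2.30 Å, is longer than that bond at the transition state of the methoxy member, 2.25 Å. C4-C5 ends on C5, the neighbour of C8. What distance does it reach? C4-C5 at the transition state of the methyl member, 2.20 Å, is shorter than that bond at the transition state of the methoxy member, 2.27 Å. And how far has each bond changed in each member? The two members are about the same in the share of its change in bond order that C4-C5 has made and the share of its change in bond order that N7-C8 has made, all at the transition state.

Where do the two saddle points lie on the path? The transition state is early in both members. Where does each reaction finish? The reaction energy in electronic energy between the separate, relaxed molecules of the two sides at ωB97M-V/def2-TZVP//B3LYP-D3(BJ)/def2-SVP in the gas phase for the methyl member, -50.2 kcal/mol, is higher than that for the methoxy member, -60.7 kcal/mol. The barriers also come in a second version: the barrier in electronic energy above the separated molecules at B3LYP-D3(BJ)/def2-SVP in the gas phase for the methyl member, 16.7 kcal/mol, and that for the methoxy member, 15.9 kcal/mol, are about the same.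

Which C4-C5 distance goes with which barrier in this pair?

In this pair the lower barrier in electronic energy above the separated molecules at ωB97M-V/def2-TZVP//B3LYP-D3(BJ)/def2-SVP in the gas phase goes with the longer C4-C5 distance at the transition state.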